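The reactant side shows two molecules: `N#C[c:3]1[cH:4][cH:5]o[cH:1]1.C=C[CH:8]=[O:9]>>C=C[C@H:8]1[C@@H:1]2O[C@@H:5]([CH:4]=[C:3]2C#N)[O:9]1`. One is a five-membered furan ring bearing a cyano group; the other is a three-carbon chain with a vinyl group joined to an aldehyde group. Partner A is `N#C[c:3]1[cH:4][cH:5]o[cH:1]1`, which bears C1, C3, C4 and C5, and partner B is `C=C[CH:8]=[O:9]`, which bears C8 and O9. As drawn, two bonds form, C1-C8 and C5-O9, and none breaks; they tie the aldehyde group across the two ring carbons that flank the furan oxygen. In the calculation, the reactant end of the path is one complex in which the two partners lie side by side.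

Bond by bond, the Wiberg order (IAO basis, at B3LYP-D3(BJ)/def2-SVP) at the reactant end of the path, then at the transition state, then at the product end: C1-C8 0.00, 0.56, 0.93; C5-O9 0.00, 0.42, 0.92; C3-C4 1.20, 1.52, 1.77; C1-C3 1.52, 1.15, 0.96; C4-C5 1.66, 1.22, 0.98; C8-O9 1.86, 1.31, 0.94.

Over the bonds that form or break (C1-C8 and C5-O9), and not over those that only change their order, the synchronicity at the transition state comes to 0.87; at 1 all of them would have gone through the same share of their change in bond order. The reacting atoms form a ring of six atoms at the transition state, which is endo.

Atom by atom, the IAO charge, at B3LYP-D3(BJ)/def2-SVP, in e at the reactant end of the path, the transition state, the product end: C1 0.06, 0.04, 0.08; C3 -0.10, -0.05, -0.06; C4 -0.19, -0.15, -0.13; C5 0.04, 0.19, 0.26; C8 0.25, 0.12, 0.07; O9 -0.39, -0.45, -0.40.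

C8 is the aldehyde carbon of partner B, placed between the vinyl group and O9, and the largest shift toward negative charge among the labelled atoms on the way to the transition state is C8's: 0.13 e. C5 is a furan carbon of partner A next to the ring oxygen, on the side of the ring remote from the cyano group, and the largest shift toward positive charge among the labelled atoms on the way to the transition state is C5's: 0.15 e. For the furan as a whole, cyano group included, partner A as a whole bears a net charge of +0.23 e at the transition state: it has given up that much negative charge to the other partner.

Reactant end of the path, transition state, product end: in that order, the sum of the Wiberg orders of the changing bonds that end at one atom: C8 (C1-C8 and C8-O9): 1.86, 1.87, 1.87, all three within 0.10 of each other; C5 (C5-O9 and C4-C5): 1.66, 1.64, 1.90, the transition state's neither the lowest nor the highest of the three by as much as 0.10.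

For the closure of the two bonds between the furan ring and the aldehyde group, the computed path has a 27.9 kcal/mol barrier in electronic energy above the separated molecules at ωB97M-V/def2-TZVP//B3LYP-D3(BJ)/def2-SVP in the gas phase.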